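The problem as it is set: take the step `C[C:8](=O)[CH2:6]N/[CH:3]=[CH:1]\O>>C[C:8](=O)[C@H:1](O)[C@@H:3]1N[CH2:6]1`. How high is the barrier, and how long are C6-C3, C8-C1 and C6-C8 at the transition state? The convention is fixed: the level is B3LYP-D3/TZVP in the gas phase and the energies are given in electronic energy, unless something else is named; a barrier is counted from the reactant as the data set optimised it on its own. The RGD1 data set gives the energies, at B3LYP-D3/TZVP; ours, on the set's geometries, are the bond orders and charges, at B3LYP-D3(BJ)/def2-SVP; the set assigned the saddle point to this reaction with a trained classifier, and it reports no path followed from it at a DFT level.

I begin with the drawn structures. In the reactant `C[C:8](=O)[CH2:6]N/[CH:3]=[CH:1]\O` the acetyl carbon C8 is bonded to the methylene carbon C6. C6 is bonded to nitrogen, and the same nitrogen is bonded to C3. C3 and C1 share the double bond, and C1 carries the hydroxyl group. In the product `C[C:8](=O)[C@H:1](O)[C@H:3]1[CH2:6]N1` the acetyl carbon sits on C1, and C6, C3 and the nitrogen make a three-membered ring.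

I commit to the bond list. C6-C8 breaks. C8-C1 forms. C6-C3 forms, and that closes the small ring. C1-C3 drops to a single bond. The four reacting atoms C6, C8, C1 and C3 form a ring of four atoms at the saddle point. One sigma bond and one pi bond are exchanged for two sigma bonds.

What would one say with no numbers at hand? The forecaster reasoned that a four-centre exchange should have poor orbital overlap. It reasoned that the chain would have to twist to bring C6 and C8 over the double bond. It thought that the nascent three-membered ring would add a cost of its own. The forecaster argued that the hydroxyl group should make C1 a good partner for the carbonyl carbon C8 (a mistake, since the hydroxyl group donates to the far carbon C3, and it is the nitrogen that makes C1 nucleophilic), but it judged the polarity at C3 to be of little help. The forecaster concluded that the barrier should stand above usual pericyclic values. For the lengths, the forecaster expected C8-C1 to be the shorter of the two new contacts, and it expected the ring-closing C6-C3 to be the longer one.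

Now the height. The calculation gives a barrier in electronic energy at B3LYP-D3/TZVP in the gas phase (above the reactant as the data set optimised it on its own) that comes to 83.0 kcal/mol. On the height: the blind forecast of 55.0 kcal/mol for the barrier in electronic energy at B3LYP-D3/TZVP in the gas phase (above the reactant as the data set optimised it on its own) came out 28.0 kcal/mol too low.

Next I want the two sides set against each other. The calculation gives a reaction energy of 9.7 kcal/mol in electronic energy at B3LYP-D3/TZVP in the gas phase (between the molecules of the two sides, each as the data set optimised it on its own). For the way back it gives a reverse barrier in electronic energy at B3LYP-D3/TZVP in the gas phase (above the product as the data set optimised it on its own) that comes to 73.4 kcal/mol.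

Now the geometry of the four-membered array. The calculated saddle point shows 1.87 Å for C6-C3 and 1.83 Å for C8-C1 and 2.02 Å for C6-C8 at the transition state. On the ring-closing contact: the forecast of 2.20 Å for C6-C3 came out 0.33 Å too long. On the acyl contact: the forecast of 2.02 Å for C8-C1 came out 0.19 Å too long. Between the two new bonds, C8-C1 at the transition state, 1.83 Å, is shorter than C6-C3, 1.87 Å.

How far has each bond come? I need a definition before I ask: by bond order is meant the Wiberg bond order in the IAO basis, by charge the IAO charge, at B3LYP-D3(BJ)/def2-SVP on the data set's geometries. On the two new bonds: C8-C1 has made 58% of its change in bond order at the transition state, and C6-C3 has made 32% of its change in bond order. For the breaking bond, C6-C8 has made 52% of its change in bond order. The former double bond is the fourth edge of the array, and the calculation gives a bond order of 1.17 for C1-C3. On where the saddle point stands: on average the three forming and breaking bonds stand at 47% of their change in bond order, and this is a central transition state.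

One more question: where does the charge sit on the bond that breaks? The calculation gives a charge of -0.25 e on C6 at the transition state and a charge of 0.33 e on C8.

The answer: a barrier of 83.0 kcal/mol in electronic energy at B3LYP-D3/TZVP in the gas phase (above the reactant as the data set optimised it on its own); C6-C3 at 1.87 Å and C8-C1 at 1.83 Å and C6-C8 at 2.02 Å at the transition state.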